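Start with what you can read off the drawing, and look at which groups sit on and next to the reacting atoms: `Cc1cc(C2CC2)c[n:8]c1.[CH2:6]1[O:4][O:3]1>>Cc1cc(C2CC2)c[n+:8]([O-:4])c1.[CH2:6]=[O:3]`. The step drawn here, read from left to right, is an oxidation of a pyridine at nitrogen to its N-oxide by a dioxirane. What sits next to the nitrogen, N8? Two ring carbons flank it, each bearing a hydrogen, and N8 itself carries no substituent. The methyl group and the cyclopropyl group each stand on the ring carbon beyond one of these two. And the dioxirane? It is a three-membered ring of C6, O3 and O4, and C6 is a methylene carbon bearing two hydrogens. Which bonds change? N8-O4 forms, O4-O3 breaks and O4-C6 breaks, so O4 leaves its ring and passes to the nitrogen. O3-C6 rises to a double bond. What is new in the products? N8 now bears O4 and a formal positive charge, O4 bears a formal negative charge, and C6 and O3 make up formaldehyde. Gas phase, electronic energies, barriers from the separated molecules; the geometries come from B3LYP-D3(BJ)/def2-SVP. Between B3LYP-D3(BJ)/def2-SVP and ωB97M-V/def2-TZVP this step's barrier moves by +10.7 kcal/mol: from 8.3 kcal/mol to 19.0 kcal/mol. The moves of 33 steps computed alike in its class have the median +11.1 kcal/mol; eight of ten are found in the span from +10.6 kcal/mol to +11.9 kcal/mol: this step lies inside that span. For a next step computed alike expect the barrier at ωB97M-V/def2-TZVP within 0.8 kcal/mol of its barrier at B3LYP-D3(BJ)/def2-SVP plus the class's median: among the steps counted the allowance covered eight of ten or more. By themselves this step's two barriers differ by 10.7 kcal/mol; the class's median added gives a sum of 19.4 kcal/mol, 0.4 kcal/mol away: within the allowance. This step does not belong to the 33 steps counted.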